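How high is the barrier for this step, and what does its transition state look like: `CC[S+:5]([CH2:3][CH3:9])[CH-:1]C(C)C>>[CH2:9]=[CH2:3].CC[S:5][CH2:1]C(C)C`?

To a forecaster with only the structures in hand, C1 should be an internal base: a carbanion centre placed to pluck H9 from C9. Let us name the step properly before we follow that thought.

As drawn, from left to right, this step is an alpha',beta elimination of a free sulfonium ylide over five centres, the ylide carbon taking the beta hydrogen, giving an alkene and a sulfide.

Now read the drawing slowly with me. S5 carries the positive charge and is bonded to C1, C3 and the carbon of a second ethyl group. C1 carries the negative charge and the isopropyl group. C3 and C9 are the two carbons of the ethyl group that reacts, and H9 sits on C9. Three bonds change as drawn: H9-C1 forms, H9-C9 breaks and C3-S5 breaks. On the product side C9-C3 has risen to a double bond, and S5 is the neutral sulfur of a sulfide.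

From these structures the forecaster reasoned that C1, S5, C3, C9 and H9 would close a cyclic transition state. It reasoned that the hydrogen transfer and the carbon-sulfur cleavage should run as one concerted event. Next comes the height of the climb. The forecaster judged C1 to be a moderate base, since the positive sulfur beside it should stabilise the carbanion. It reasoned that such a base would have to pay for a hydrogen on an unactivated methyl carbon. It concluded that the step should be feasible under mild heating, and it guessed a figure for the barrier from that.

The shape of the transition state was the other question. The forecaster expected a clearly exothermic step, since the neutralised charges and the new carbon-carbon double bond should pay for it. For such a step it pictured a central transition state. It pictured H9 shared between C9 and C1. It reasoned that C3-S5 should be appreciably broken but should not yet be lost, since the ethylene fragment should form in full only as the hydrogen finishes its transfer.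

Let us turn to the calculation and start with the climb. Unless something else is named, barriers are counted from the reactant at its lowest located minimum and given in electronic energy, in the gas phase, at ωB97M-V/def2-TZVP//B3LYP-D3(BJ)/def2-SVP. For this step the calculation gives a barrier of 19.1 kcal/mol above the reactant at its lowest located minimum, in electronic energy at ωB97M-V/def2-TZVP//B3LYP-D3(BJ)/def2-SVP in the gas phase. The blind forecast of 27.0 kcal/mol for the barrier in electronic energy above the reactant at its lowest located minimum at ωB97M-V/def2-TZVP//B3LYP-D3(BJ)/def2-SVP in the gas phase came out 7.9 kcal/mol too high.

Take the moving hydrogen now. It starts on C9, with H9-C9 measuring 1.10 Å at the reactant end of the path, and the optimised structure at the top has H9-C9 measuring 1.22 Å at the transition state. Its new partner C1 ends with H9-C1 measuring 1.10 Å at the product end of the path, and the transition state has H9-C1 measuring 1.70 Å at the transition state. The forecast of 1.40 Å for H9-C1 came out 0.30 Å too short.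

The sulfur side comes next. The path opens with C3-S5 measuring 1.91 Å at the reactant end of the path, and the top of the climb has C3-S5 measuring 2.35 Å at the transition state. The forecast of 2.30 Å for C3-S5 came out 0.05 Å too short, which counts as a hit. The same structure has an angle H9-C9-C3-S5 of 0° at the transition state.

Distances tell part of the story, so let us also ask how far each bond has come. For that you need one convention: charges are IAO charges and bond orders are Wiberg bond orders in the IAO basis, at B3LYP-D3(BJ)/def2-SVP. Around the hydrogen the calculation finds an H9-C1 bond order of 0.27 at the transition state and an H9-C9 bond order of 0.68. Around the carbons there is a C3-S5 bond order of 0.42 and a C9-C3 bond order of 1.26.

Look at the two charged centres as well. S5 starts with a charge of 0.70 e on S5 at the reactant end of the path and then has a charge of 0.44 e on S5 at the transition state. C1 starts with a charge of -0.63 e on C1 at the reactant end of the path and then has a charge of -0.46 e on C1 at the transition state.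

Now set the bonds side by side. H9-C1 has covered 27% of the way to its product bond order, and H9-C9 has covered 28% of the way to its product bond order. H9-C9 and H9-C1 are about equally far along at the transition state. C3-S5 has covered 45% of the way to its product bond order at the transition state. The three changes have a synchronicity of 0.82 at the transition state.

What, then, is the overall look of the transition state? On average the three forming and breaking bonds stand at 34% of their change in bond order at the transition state. The blind forecast that the transition state would be central does not hold: the transition state is early.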